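The reactant is an open chain whose central carbon carries an amino group, a cyano group and two aldimine arms; in the product the cyano group and an amino group sit on a former aldimine carbon, and the central carbon is a ketimine.

`[H]/N=C\[C:6]([C:5]#N)(/[CH:1]=[N:3]/[H])[NH2:2]>>[H]/N=C\[C:6]([CH:1]([C:5]#N)[NH2:3])=[N:2]/[H]`

C1-C5 and N3-H2 form, while C6-C5 and N2-H2 break, and the reacting atoms close a ring of six at the transition state.

Reactant end of the path, transition state, product end: in that order, the named atoms' IAO charges, at B3LYP-D3(BJ)/def2-SVP, in e: C5 0.10, -0.07, 0.09; C6 0.06, 0.14, 0.15; N2 -0.53, -0.63, -0.39; H2 0.26, 0.29, 0.26; N3 -0.40, -0.33, -0.53; C1 0.06, 0.11, -0.03.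

C5 is the carbon of the migrating cyano group, bonded to the central carbon C6 in the reactant and to the aldimine carbon C1 in the product; among the named atoms C5 has become more negative by 0.17 e on the way to the transition state, more than any other. Signs left aside, there is more charge on the named atoms at the transition state than at the reactant end of the path or at the product end.

Once more in the order reactant end of the path, transition state, product end, the bonds that change have these Wiberg orders (IAO basis, at B3LYP-D3(BJ)/def2-SVP): C1-C5 0.01, 0.20, 0.99; N3-H2 0.04, 0.70, 0.90; C6-C5 0.99, 0.52, 0.01; N2-H2 0.88, 0.19, 0.02; C6-N2 1.03, 1.46, 1.92; C1-N3 2.00, 1.66, 1.04.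

H2 is the amino hydrogen that starts on N2, the nitrogen on the central carbon, and ends on N3, the nitrogen of the reacting aldimine arm. In the computed structure of the saddle point, at the transition state N2-H2, which breaks, has gone through 80% of its change in bond order, the most among the bonds that form or break, and C1-C5, which forms, through 18%, the least. N2-H2 makes up 60% of the stretching of the four forming and breaking bonds in the transition state's imaginary mode (486i cm-1): the largest share. The cyano carbon C5 is the atom at which two of the changing bonds end. The Wiberg orders of an atom's own changing bonds, summed at the reactant end of the path, then at the transition state, then at the product end: C5 (C1-C5 and C6-C5): 1.00, 0.72, 1.00, with its lowest value at the transition state. For this joint migration of the cyano group and the amino hydrogen, the calculation gives a 53.3 kcal/mol barrier in electronic energy above the minimum at the reactant end of the path at ωB97M-V/def2-TZVP//B3LYP-D3(BJ)/def2-SVP in the gas phase.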